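Notes to self on the coupling of `[H]/[N:1]=[O+:9]/[CH2-:5]` with `[H]/N=[CH:8]\C`, giving `[H]/N=[C:8](\C)[CH2:5][O:9][NH2:1]`.

Bond inventory, by label. C5-C8 forms. N1-H8 forms. C8-H8 breaks. That is the whole list of bonds made and broken as drawn.

Reading the structures. In the three-atom partner, O9 sits in the middle, carries the formal positive charge, and is joined to N1 on one side and to C5 on the other. C5 is the methylene end with the formal negative charge. In the imine partner, C8 is the imine carbon: it holds the methyl group, the double bond to its own nitrogen, and H8. In the product C8 keeps the methyl group and the double bond to nitrogen, but the former H8 now sits on N1 and C5 has taken its place on C8. The chain in the product runs C8, C5, O9, N1. So the net event is a hydrogen handed from C8 to N1 while C5 attaches to the same carbon.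

Questions to carry along the path. Where does the transition state lie in the stretch in which the bonds change? Does the hydrogen leave C8 and arrive at N1 in one motion, or is one of these two changes ahead of the other? How high is the barrier?

Conventions, stated once. For the energies: unless something else is named, an energy here is an electronic energy at B3LYP-D3(BJ)/def2-SVP in the gas phase, and a barrier is counted from the complex of the two partners. For the bonding measures: the bond orders are of Wiberg's kind, in the IAO basis.

Start at the reactant end and look at three things: the gap between C5 and C8, the gap between N1 and H8, and the bond that holds H8 on C8. The calculation finds that at 1% of the stretch of the path in which the bonds change the electronic energy at B3LYP-D3(BJ)/def2-SVP in the gas phase is 8.3 kcal/mol above the complex of the two partners, with C5-C8 at 2.51 Å (bond order 0.08), N1-H8 at 2.00 Å (0.07), C8-H8 at 1.11 Å (0.86).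

Next thing to locate is the top of the profile. On the computed path the transition state lies at 49% of the stretch of the path in which the bonds change. The climb comes out as a 16.7 kcal/mol barrier in electronic energy above the complex of the two partners at B3LYP-D3(BJ)/def2-SVP in the gas phase. A single-point check on the same geometry gives a 17.6 kcal/mol barrier in electronic energy above the complex of the two partners at ωB97M-V/def2-TZVP//B3LYP-D3(BJ)/def2-SVP in the gas phase.

Now move past the saddle point and ask where H8 is, and what the carbon-carbon contact looks like there. In the calculation, at 74% of the stretch of the path in which the bonds change the electronic energy at B3LYP-D3(BJ)/def2-SVP in the gas phase is 9.0 kcal/mol below the complex of the two partners, with C5-C8 at 1.91 Å (bond order 0.75), N1-H8 at 1.09 Å (0.81), C8-H8 at 1.73 Å (0.11).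

That leaves the question about the hydrogen transfer itself, meaning the two bonds that involve H8. For these two, along the path C8-H8 and N1-H8 change together.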